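`COc1cccc(-[c:1]2[n:2][s:7][c:3](=O)[o:8]2)c1`

The reactant holds a five-membered ring. C1 carries a benzene ring with a methoxy group meta to the point of attachment. N2 links C1 to S7, while C3 sits between S7 and O8 and bears a carbonyl oxygen.

What happens to these atoms? The step as drawn is `COc1cccc(-[c:1]2[n:2][s:7][c:3](=O)[o:8]2)c1>>COc1cccc([C:1]#[N+:2][S-:7])c1.O=[C:3]=[O:8]`. As drawn, from left to right, this step is a loss of carbon dioxide from a 1,3,4-oxathiazol-2-one to a nitrile sulfide. Two ring bonds break, C1-O8 and S7-C3, and C3-O8 rises to a double bond while C1-N2 rises to a triple bond.

How hard should this be, judged from the structures alone? The forecaster reasoned that two ring bonds breaking in one step would make the step hard. The aryl group should help a little, but the forecaster thought a meta methoxy group too weakly conjugated with C1 to matter much. Where should the step end? The forecaster expected carbon dioxide to supply a strong driving force, but it judged the nitrile sulfide costly enough that the step should end uphill.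

How high is the barrier, then? Energies are given in electronic energy at ωB97M-V/def2-TZVP//B3LYP-D3(BJ)/def2-SVP in the gas phase, unless something else is named, and a barrier is counted from the reactant at its lowest located minimum. The calculation finds a barrier in electronic energy above the reactant at its lowest located minimum at ωB97M-V/def2-TZVP//B3LYP-D3(BJ)/def2-SVP in the gas phase that comes to 40.8 kcal/mol. The blind forecast of 36.0 kcal/mol for the barrier in electronic energy above the reactant at its lowest located minimum at ωB97M-V/def2-TZVP//B3LYP-D3(BJ)/def2-SVP in the gas phase lies 4.8 kcal/mol under the calculated value.

What becomes of that figure once the vibrations count? Zero-point energy comes first, with a barrier in electronic energy with zero-point energy above the reactant at its lowest located minimum at ωB97M-V/def2-TZVP//B3LYP-D3(BJ)/def2-SVP in the gas phase that comes to 38.7 kcal/mol. Enthalpy is the next kind, and the same saddle point shows a barrier in enthalpy above the reactant at its lowest located minimum at ωB97M-V/def2-TZVP//B3LYP-D3(BJ)/def2-SVP in the gas phase that comes to 39.3 kcal/mol. Going from electronic energy to free energy (harmonic, 1 atm) at B3LYP-D3(BJ)/def2-SVP in the gas phase lowers the barrier, counted from the reactant at its lowest located minimum, by 3.3 kcal/mol. The resulting figure is a barrier in free energy (harmonic, 1 atm) above the reactant at its lowest located minimum at ωB97M-V/def2-TZVP//B3LYP-D3(BJ)/def2-SVP in the gas phase that comes to 37.5 kcal/mol.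

How are the soft vibrations handled? The treatment of low modes after Grimme gives each vibration an entropy between that of a harmonic oscillator and that of a free rotor, closer to the rotor the softer the vibration, while zero-point energy and enthalpy stay harmonic. This treatment yields a barrier in free energy (low modes after Grimme, 1 atm) above the reactant at its lowest located minimum at ωB97M-V/def2-TZVP//B3LYP-D3(BJ)/def2-SVP in the gas phase that comes to 37.9 kcal/mol.

And the standard state? The change of standard state brings a barrier in free energy (harmonic, 1 M) above the reactant at its lowest located minimum at ωB97M-V/def2-TZVP//B3LYP-D3(BJ)/def2-SVP in the gas phase that comes to 37.5 kcal/mol. With the Grimme treatment, the calculation arrives at a barrier in free energy (low modes after Grimme, 1 M) above the reactant at its lowest located minimum at ωB97M-V/def2-TZVP//B3LYP-D3(BJ)/def2-SVP in the gas phase that comes to 37.9 kcal/mol.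

Where does the step lead? The path closes on a reaction energy of 8.1 kcal/mol in electronic energy between the minima at the two ends of the path at B3LYP-D3(BJ)/def2-SVP in the gas phase. The same path carries a reaction energy of 16.9 kcal/mol in electronic energy between the minima at the two ends of the path at ωB97M-V/def2-TZVP//B3LYP-D3(BJ)/def2-SVP in the gas phase. The final figure is a reaction energy of 22.0 kcal/mol in electronic energy between the separate, relaxed molecules of the two sides at ωB97M-V/def2-TZVP//B3LYP-D3(BJ)/def2-SVP in the gas phase. The blind forecast of 8.0 kcal/mol for the reaction energy in electronic energy between the separate, relaxed molecules of the two sides at ωB97M-V/def2-TZVP//B3LYP-D3(BJ)/def2-SVP in the gas phase lies 14.0 kcal/mol under the calculated value.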